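`C[C:5]([CH:9]=[CH2:1])=[CH2:6].FC(F)[CH:8]=[O:2]`

What happens to the barrier when the methyl group on C5 of the diene is replaced by a trifluoromethyl group?

Let us go patiently and start with the drawing, before any energy. Here is the methyl member: `C[C:5]([CH:9]=[CH2:1])=[CH2:6].FC(F)[CH:8]=[O:2]>>C[C:5]1=[CH:9][CH2:1][C@H:8](C(F)F)[O:2][CH2:6]1`. In the trifluoromethyl member the diene is `[CH2:1]=[CH:9][C:5](=[CH2:6])C(F)(F)F`, and its partner is again the aldehyde `[O:2]=[CH:8]C(F)F`. Two bonds form: C1-C8 joins one end of the diene to the carbonyl carbon, and C6-O2 joins the other end to the carbonyl oxygen, so a ring of six atoms closes. The carbonyl bond C8-O2 drops to a single bond, as do C1-C9 and C5-C6, while C9-C5 rises to a double bond. C8 carries the difluoromethyl group in both members.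

Now find the group that varies. It stands on C5, and C5 itself forms neither new bond. C5 is bonded directly to C6, one of the two atoms that do, whereas C1 lies beyond C9.

The forecaster reasoned that the aldehyde would be strongly electron-poor. The forecaster argued that the electron richness of the diene should govern the barrier. The forecaster pictured the methyl group as a weak donor that would raise the diene's highest occupied orbital and enlarge its coefficient at C1, though the choice of C1 is probably mistaken, since a donor on C5 usually enlarges the coefficient at C6. A trifluoromethyl group on C5 should instead lower that orbital and withdraw density from both ends of the diene. The forecaster judged that such a diene would suit an electron-poor aldehyde poorly. The forecaster concluded that the methyl member would have the clearly lower barrier, and it guessed a size for the gap.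

What follows is electronic energy at ωB97M-V/def2-TZVP on geometries from B3LYP-D3(BJ)/def2-SVP in the gas phase, with each barrier counted from the separated molecules, wherever nothing else is named. Each member's transition state is the exo one; the endo paths are not compared here. The blind forecast that the methyl member would have the lower barrier does not hold: the barrier in electronic energy above the separated molecules at ωB97M-V/def2-TZVP//B3LYP-D3(BJ)/def2-SVP in the gas phase for the trifluoromethyl member, 18.9 kcal/mol, is lower than that for the methyl member, 21.3 kcal/mol. The barrier in electronic energy above the separated molecules at ωB97M-V/def2-TZVP//B3LYP-D3(BJ)/def2-SVP in the gas phase of the trifluoromethyl member lies 2.4 kcal/mol below that of the methyl member. On the size of that gap, the blind forecast of 3.0 kcal/mol for the gap by which the methyl member would lie below the other, both barriers taken in electronic energy above the separated molecules at ωB97M-V/def2-TZVP//B3LYP-D3(BJ)/def2-SVP in the gas phase, came out 5.4 kcal/mol too large.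

Now look at each transition state, and keep the varied group in mind. Take the forming bonds one at a time, beginning at the neighbour of C5. For the carbon-oxygen bond, C6-O2 at the transition state of the methyl member, 2.08 Å, is longer than that bond at the transition state of the trifluoromethyl member, 2.03 Å. At the other end of the diene, C1-C8 at the transition state of the methyl member, 2.06 Å, is shorter than that bond at the transition state of the trifluoromethyl member, 2.10 Å.

Next, ask how far the two bonds have come. The bond orders are of Wiberg's kind, in the IAO basis, at B3LYP-D3(BJ)/def2-SVP. Counted in this way, the mean share of their change in bond order that the two forming bonds have made at the transition state of the methyl member, 39%, and that at the transition state of the trifluoromethyl member, 38%, are about the same. As for the place of the saddle point on the path, the transition state is early in both members. How evenly do the two bonds change? The calculation has an answer to that too: the synchronicity at the transition state of the trifluoromethyl member, 0.91, is larger than that at the transition state of the methyl member, 0.85.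

The step ends in the ring, and the reaction energy in electronic energy between the separate, relaxed molecules of the two sides at ωB97M-V/def2-TZVP//B3LYP-D3(BJ)/def2-SVP in the gas phase for the trifluoromethyl member, -35.8 kcal/mol, is lower than that for the methyl member, -34.4 kcal/mol. One comparison of the barriers remains for you to set beside the first: the barrier in electronic energy above the separated molecules at B3LYP-D3(BJ)/def2-SVP in the gas phase for the trifluoromethyl member, 12.4 kcal/mol, is lower than that for the methyl member, 14.2 kcal/mol.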